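In `C[Si](C)(C)O[CH2:9][C:7][N:1](C)C>>C[Si](C)(C)O/[CH:9]=[CH:7]\[N:1](C)C`, the bond to be made is H9-C7 and the bond to be broken is H9-C9. The step drawn here, read from left to right, is a 1,2-shift of hydrogen in a singlet carbene. The reactant is a neutral, acyclic molecule in which C7 is the carbene carbon: it is drawn with two bonds, one to N1 and one to C9, and it carries no hydrogen. N1 is the nitrogen of a dimethylamino group and bears two methyl groups besides C7. C9 is a methylene carbon with four neighbours: C7, H9, a second hydrogen that has no label, and an oxygen. That oxygen joins C9 to silicon, and the silicon carries three methyl groups, so the substituent on C9 is a trimethylsilyloxy group. C9 and C7 are directly bonded, so H9 passes between adjacent atoms. One bond forms, H9-C7. One bond breaks, H9-C9. C9-C7 rises to a double bond. The carbon-oxygen and silicon-oxygen bonds of the trimethylsilyloxy group stand as drawn on both sides of the reaction, and the unnamed hydrogen stays on C9. The product is an isomer of the reactant, and what is new in it is the C9-C7 double bond: C7 now bears the former H9 and N1, C9 bears the oxygen and the unnamed hydrogen, and N1 and the oxygen are drawn cis across the double bond. Neither species contains a ring, and neither carries a formal charge. Counted from the reactant at its lowest located minimum: electronic energies, gas phase, geometries from B3LYP-D3(BJ)/def2-SVP throughout. At B3LYP-D3(BJ)/def2-SVP this step's barrier is 22.7 kcal/mol, at ωB97M-V/def2-TZVP 24.7 kcal/mol: a move by +2.0 kcal/mol. Its class, 117 steps computed alike, has a median of +0.8 kcal/mol for that change, with eight of ten from -0.7 kcal/mol to +2.2 kcal/mol: this step lies inside that span. A next step of this class computed alike: its barrier at B3LYP-D3(BJ)/def2-SVP plus the class's median, give or take 1.5 kcal/mol, is what to expect at ωB97M-V/def2-TZVP: it held in eight of ten or more of these steps. For this step the sum is 23.5 kcal/mol and the barrier at ωB97M-V/def2-TZVP 24.7 kcal/mol: 1.2 kcal/mol apart, within the allowance; without the median added the miss is 2.0 kcal/mol; this step is one of the 117 steps counted.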